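How high is the barrier of the step `C[C@H]1OC(=O)c2c(C1)cc(O)c(c2O)/[CH:1]=[N:3]/c1ccc(F)cc1.C/[CH:10]=[CH:7]/[N:11]1[C@H]([C:5]([OH:9])=O)CCC1>>O1C(c2c(cc(O)c([C@@H:1]([C@H:10](C)/[CH:7]=[N+:11]3/[C@H]([C:5]([O-:9])=O)CCC3)[NH:3]c3ccc(F)cc3)c2O)C[C@H]1C)=O`, and on what does that number depend?

C1-C10 forms, N3-H9 forms and H9-O9 breaks. C7-C10 turns into a single bond, N11-C7 rises to a double bond and C1-N3 becomes a single bond. In the reactants, H9 is bonded to O9 of the carboxylic acid group on the proline ring; in the product, it is bonded to N3, which also bears the fluorophenyl ring. C10 carries the methyl group, and C1 carries the ring with the two hydroxyl groups. The product has a formal positive charge on N11 and a formal negative charge on O9. The step is an addition of a proline enamine to an imine.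

This single saddle point raises three questions. How high does it lie? What becomes of that number when the kind of energy changes? What becomes of it when the count begins elsewhere?

The scale is gas-phase electronic energy, from the separate molecules, where nothing else is named. The source of the energies and geometries is a neural network potential named OrbMol v2. For this step the calculation gives a barrier of 2.6 kcal/mol above the isolated molecules, in electronic energy. The barrier comes from one initial conformer.

Now the kind of energy. The treatment of low modes after Grimme gives each vibration an entropy between that of a harmonic oscillator and that of a free rotor, the softer the vibration the closer to the rotor, while zero-point energy and enthalpy stay harmonic. On that footing the step has a barrier of 19.7 kcal/mol above the isolated molecules, in free energy (Grimme's treatment of low modes, 1 atm and 298 K). The barrier from the separate molecules climbs by 17.1 kcal/mol as free energy replaces electronic energy.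

From where is the barrier counted? Two molecules can be taken apart from each other, or as the bound pair that they form. The second choice gives a barrier of 18.5 kcal/mol above the complex of the two partners, in electronic energy. The electronic barrier is 15.9 kcal/mol higher from the partners' complex than from the separated molecules. The same saddle point also has a barrier of 20.0 kcal/mol above the complex of both partners, in free energy.

Where does the step lead? This step has a reaction energy of 3.2 kcal/mol between the path's two minima (from the complex, not from the separate molecules), in electronic energy. The potential imitates ωB97M-V in def2-TZVPD. The energy of the saddle point was lowered by three tenths of a kcal/mol, to match DFT on like steps. The electronic energies hold no zero-point energy, while a hydrogen moves in this step.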